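Question: how high is the barrier of the step below, and how does the number depend on the starting point of the count and on the level of theory?

In the reaction as drawn, `C[C:6](=[CH2:4])[C:7](F)=[CH2:1].CC(=O)OC[CH:2]=[O:5]>>CC(=O)OC[C@@H:2]1[CH2:4][C:6](C)=[C:7](F)[CH2:1][O:5]1`, a methyl group sits on C6 and a fluorine on C7, the two inner carbons of the four-carbon chain, while C4 and C1 are plain methylene ends. The aldehyde carbon C2 carries a hydrogen and an acetoxymethyl group, and it is double-bonded to O5. The step drawn here, read from left to right, is a hetero-Diels-Alder reaction of a diene with a heterodienophile. The new bonds are C4-C2 and C1-O5; C2-O5 drops to a single bond, C6-C7 rises to a double bond, and C4-C6 and C7-C1 drop to single bonds. The transition state is the exo one, its reacting atoms forming a ring of six.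

From these structures the forecaster reasoned that the methyl group and the fluorine would leave the diene only modestly nucleophilic. It expected the ester-bearing methylene to activate the aldehyde somewhat. The forecaster concluded that the addition would need a thermal push. It reasoned that trading a carbon-carbon pi bond and a carbon-oxygen pi bond for two sigma bonds should release energy. It expected less release than in an all-carbon case because the carbonyl pi bond would be strong. The fluorine on the product's alkene carbon should add some stabilisation.

Unless something else is named, barriers are counted from the separated molecules and given in electronic energy, in the gas phase, at ωB97M-V/def2-TZVP//B3LYP-D3(BJ)/def2-SVP. The calculation finds a barrier of 27.5 kcal/mol above the separated molecules, in electronic energy at ωB97M-V/def2-TZVP//B3LYP-D3(BJ)/def2-SVP in the gas phase. The blind forecast of 27.0 kcal/mol for the barrier in electronic energy above the separated molecules at ωB97M-V/def2-TZVP//B3LYP-D3(BJ)/def2-SVP in the gas phase turned out 0.5 kcal/mol too low, which counts as a hit.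

The count can also start from the complex that the two partners form. From that minimum the computed climb is a barrier of 29.6 kcal/mol above the complex of the two partners, in electronic energy at ωB97M-V/def2-TZVP//B3LYP-D3(BJ)/def2-SVP in the gas phase. Counted from the complex of the two partners the barrier in electronic energy at B3LYP-D3(BJ)/def2-SVP in the gas phase is 4.8 kcal/mol higher than counted from the separated molecules. One caution: in a basis of this size each partner borrows the other's basis functions once the two are close, which lowers the complex and the transition state by a few kcal/mol against the separated molecules (basis-set superposition).

Next comes the level of theory, with the structures kept fixed. Level after level on the same structures (the saddle point and the minima on both sides, from B3LYP-D3(BJ)/def2-SVP), the barrier in electronic energy above the separated molecules in the gas phase reads 21.1 kcal/mol at B3LYP-D3(BJ)/def2-SVP, 27.9 kcal/mol at M06-2X/def2-TZVP, 19.5 kcal/mol at PBE0-D3(BJ)/def2-SVP and 27.5 kcal/mol at ωB97M-V/def2-TZVP. Two of these readings can be placed directly beside the geometry's own level. Set against B3LYP-D3(BJ)/def2-SVP, M06-2X/def2-TZVP//B3LYP-D3(BJ)/def2-SVP raises the barrier, counted from the separated molecules, by 6.8 kcal/mol; both barriers are in electronic energy in the gas phase. In turn, set against B3LYP-D3(BJ)/def2-SVP, PBE0-D3(BJ)/def2-SVP//B3LYP-D3(BJ)/def2-SVP lowers the barrier, counted from the separated molecules, by 1.6 kcal/mol; both barriers are in electronic energy in the gas phase.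

What remains is where the step leads, the ring `CC(=O)OC[C@@H]1CC(C)=C(F)CO1`. The path closes with a reaction energy that comes to -25.5 kcal/mol between the minima at the two ends of the path, in electronic energy at ωB97M-V/def2-TZVP//B3LYP-D3(BJ)/def2-SVP in the gas phase. The geometry's own level reports a reaction energy that comes to -23.2 kcal/mol between the minima at the two ends of the path, in electronic energy at B3LYP-D3(BJ)/def2-SVP in the gas phase. The fully separated species give a reaction energy that comes to -27.2 kcal/mol between the separate, relaxed molecules of the two sides, in electronic energy at ωB97M-V/def2-TZVP//B3LYP-D3(BJ)/def2-SVP in the gas phase. The blind forecast of -21.0 kcal/mol for the reaction energy in electronic energy between the separate, relaxed molecules of the two sides at ωB97M-V/def2-TZVP//B3LYP-D3(BJ)/def2-SVP in the gas phase turned out 6.2 kcal/mol too high.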